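In `COC[C@@H:7]1[O:1][O:4][O:5][CH2:2]1>>[O+:5]([O-:4])=[CH2:2].COC[CH:7]=[O:1]`, the bonds that have to break are C2-C7 and O4-O1, and no bond forms between atoms that were apart; C2-O5 and O1-C7 each rise to a double bond.

As drawn, from left to right, this step is a cycloreversion of a primary ozonide to a carbonyl oxide and a carbonyl compound.

What does the reactant hold? It is `COC[C@H:7]1[CH2:2][O:5][O:4][O:1]1`, a five-membered ring of C7, O1, O4, O5 and C2, with its three oxygen atoms in a row. C7 is a stereocentre that bears one hydrogen and a methoxymethyl group. C2 is a methylene carbon.

What comes out? Two separate molecules. One is the carbonyl oxide `[CH2:2]=[O+:5][O-:4]`, where O5 bears the positive formal charge and the terminal O4 the negative one. The other is the aldehyde `COC[CH:7]=[O:1]`, with O1 as its carbonyl oxygen, and C7 is a stereocentre no longer.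

Barriers from the reactant at its lowest located minimum, in electronic energy, in the gas phase, on geometries optimised at B3LYP-D3(BJ)/def2-SVP.

This step's barrier is 27.7 kcal/mol at M06-2X/def2-TZVP and 26.3 kcal/mol at ωB97M-V/def2-TZVP: it moves by -1.4 kcal/mol. Over 31 steps of the class, computed alike, that change has a median of -1.4 kcal/mol; its middle eight tenths run from -1.8 kcal/mol to -1.3 kcal/mol: this step lies inside that span. What carries over to a next step computed alike is the barrier at M06-2X/def2-TZVP plus the class's median, with an allowance of 0.4 kcal/mol, as an estimate of the barrier at ωB97M-V/def2-TZVP: of the steps counted, eight of ten or more bear that out. Left as it stands, this step's 27.7 kcal/mol at M06-2X/def2-TZVP lies 1.4 kcal/mol from its barrier at ωB97M-V/def2-TZVP; once the median is added the distance is 0.0 kcal/mol (the sum: 26.3 kcal/mol): within the allowance. This step is itself among the 31 steps counted. ωB97M-V/def2-TZVP puts the barriers of this class too high, and here B3LYP-D3(BJ)/def2-SVP happens to be the better guide: in the gas phase it gives this step an electronic barrier of 16.6 kcal/mol above the reactant at its lowest located minimum.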